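Which bonds have to be made and which broken in `COC[C:5]#[N+:6][N-:4]C.COC(=O)[C:1]#[N:3]>>COC[c:5]1[n:6][n:4](C)[c:1](C(=O)OC)[n:3]1`? C5-N3 and N4-C1 form, and the drawing has every other link of the two molecules still in place. As drawn, from left to right, this step is a 1,3-dipolar cycloaddition of a nitrile imine to a cyano group. Partner A is `C[N-:4][N+:6]#[C:5]COC`, which bears N4, C5 and N6, and partner B is `COC(=O)[C:1]#[N:3]`, which bears C1 and N3. C5 carries a methoxymethyl group, N4 a methyl group and C1 the ester group. The product is a five-membered ring, and C5-N6 and N3-C1, drawn as triple bonds on the left, are ring bonds on the right.

What has to be known next is the geometry of the saddle point: how long are the two new bonds there? The optimised structure has C5-N3 at 2.16 Å and N4-C1 at 2.23 Å at the transition state. A length needs an end point to be read against, and the ring has C5-N3 measuring 1.36 Å at the product end of the path and N4-C1 measuring 1.37 Å. How far, then, has each bond come, and what has happened to the drawn triple bonds? By bond order is meant the Wiberg bond order in the IAO basis, by charge the IAO charge, at B3LYP-D3(BJ)/def2-SVP. The new bonds show a bond order of 0.26 for C5-N3 at the transition state and a bond order of 0.22 for N4-C1. The triple bonds of the drawing show a bond order of 2.07 for C5-N6 and a bond order of 2.59 for N3-C1. On average the two forming bonds stand at 18% of their change in bond order, and C5-N3 and N4-C1 are about equally far along at the transition state. Where does that place the saddle point on the path? The saddle point is early, and the path has a single stage.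

Which partner gives electrons? Partner A has given up 0.15 e of charge at the transition state and partner B has taken up 0.15 e of charge at the transition state. Which pairing of frontier orbitals lies closer? The gap from the HOMO of partner B to the LUMO of partner A at B3LYP-D3(BJ)/def2-SVP, 8.4 eV, is larger than the gap from the HOMO of partner A to the LUMO of partner B at B3LYP-D3(BJ)/def2-SVP, 3.9 eV.

The energies come next, and their convention has to be fixed: energies are given in electronic energy at ωB97M-V/def2-TZVP//B3LYP-D3(BJ)/def2-SVP in the gas phase and a barrier is counted from the separated molecules, unless something else is named. What does it cost to bend each partner into shape, and what comes back once they interact? The electronic distortion energy of partner B at B3LYP-D3(BJ)/def2-SVP in the gas phase, 3.0 kcal/mol, is smaller than that of partner A, 14.4 kcal/mol. The two bent partners then meet with an electronic interaction energy of -18.3 kcal/mol between the two distorted partners at the transition state at B3LYP-D3(BJ)/def2-SVP in the gas phase. How high is the climb, and how much does it depend on the functional? In the calculation, level after level on the same structures (the saddle point and the minima on both sides, from B3LYP-D3(BJ)/def2-SVP), the barrier in electronic energy above the separated molecules in the gas phase reads 2.9 kcal/mol at M06-2X/6-311+G(d,p), 3.4 kcal/mol at ωB97X-D/6-311+G(d,p), 5.0 kcal/mol at ωB97X-D/def2-TZVP and 2.7 kcal/mol at ωB97M-V/def2-TZVP. One question remains: where does the step end? The computed path closes with a reaction energy that comes to -93.6 kcal/mol in electronic energy between the separate, relaxed molecules of the two sides at ωB97M-V/def2-TZVP//B3LYP-D3(BJ)/def2-SVP in the gas phase.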